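Both paths start from the same two molecules, `O=[C:4]=[C:1](F)F` and `FC[C:6]#[CH:5]`, and both end in a ring. In the difluorinated molecule, C4 carries the oxygen and is doubly bonded to C1, which carries the two fluorine atoms. In the alkyne, C5 is the terminal carbon with its hydrogen, and C6 is the carbon that bears the fluoromethyl group; a triple bond joins the two. Two bonds form on each path, one from C1 to an alkyne carbon and one from C4 to the other alkyne carbon. On each path C1-C4 drops to a single bond, and the triple bond between C5 and C6 is drawn as a double bond in the ring. Each product is drawn with a four-membered ring, with the oxygen still on its carbonyl carbon and both fluorine atoms still on one ring carbon.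

The fork lies in the pairing of these four carbons. The substituted carbon to carbonyl carbon path joins C6 to C4 and C5 to C1: `O=[C:4]=[C:1](F)F.FC[C:6]#[CH:5]>>O=[C:4]1[C:1](F)(F)[CH:5]=[C:6]1CF`. Here C4-C6 forms and C1-C5 forms, and the product is `O=[C:4]1[C:6](CF)=[CH:5][C:1]1(F)F`, with the fluoromethyl group on the ring carbon next to the carbonyl carbon. The unsubstituted carbon to carbonyl carbon path joins C5 to C4 and C6 to C1: `O=[C:4]=[C:1](F)F.FC[C:6]#[CH:5]>>O=[C:4]1[C:1](F)(F)[C:6](CF)=[CH:5]1`. Here C4-C5 forms and C1-C6 forms, and the product is `O=C1C=C(CF)C1(F)F`, with the fluoromethyl group on the ring carbon next to the carbon that bears the two fluorine atoms. The same atoms enter on both paths, and the pairing alone differs.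

What is open can be put as questions. How far has each new bond come at the transition state? How high is the barrier on each path, and how do the two barriers compare? Where do the two transition states differ in charge?

By bond order is meant the Wiberg bond order in the IAO basis, by charge the IAO charge, at B3LYP-D3(BJ)/def2-SVP. Take the pairing of C6 with C4. The optimised structure has C1-C5 at 2.76 Å and C4-C6 at 1.95 Å at the transition state of the substituted carbon to carbonyl carbon path. Which of the two new bonds has come further? At the transition state of the substituted carbon to carbonyl carbon path, C4-C6 is further along than C1-C5. Now the crossed pairing, C5 with C4 and C6 with C1. Here the calculation finds C1-C6 at 2.78 Å and C4-C5 at 1.94 Å at the transition state of the unsubstituted carbon to carbonyl carbon path. Which of this pair has come further? At the transition state of the unsubstituted carbon to carbonyl carbon path, C1-C6 is less advanced than C4-C5. And where on the way from the two molecules to the ring do these structures stand? The transition state is early in both paths.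

The heights come next. What follows is electronic energy at ωB97M-V/def2-TZVP on geometries from B3LYP-D3(BJ)/def2-SVP in the gas phase, with each barrier counted from the separated molecules, wherever nothing else is named. For the two pairings, the barrier in electronic energy above the separated molecules at ωB97M-V/def2-TZVP//B3LYP-D3(BJ)/def2-SVP in the gas phase on the unsubstituted carbon to carbonyl carbon path, 10.2 kcal/mol, and that on the substituted carbon to carbonyl carbon path, 9.3 kcal/mol, are about the same. Expressed as a gap, the barrier in electronic energy above the separated molecules at ωB97M-V/def2-TZVP//B3LYP-D3(BJ)/def2-SVP in the gas phase of the substituted carbon to carbonyl carbon path and that of the unsubstituted carbon to carbonyl carbon path lie 0.9 kcal/mol apart, which counts as about the same. The substituted carbon to carbonyl carbon path and the unsubstituted carbon to carbonyl carbon path lie too close to name a winner.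

And the two rings, set against the starting molecules? The reaction energy in electronic energy between the separate, relaxed molecules of the two sides at ωB97M-V/def2-TZVP//B3LYP-D3(BJ)/def2-SVP in the gas phase on the unsubstituted carbon to carbonyl carbon path, -74.4 kcal/mol, and that on the substituted carbon to carbonyl carbon path, -74.1 kcal/mol, are about the same.

Where do the two transition states differ? On the side of the difluorinated molecule, the two paths are about the same in the charge on C1 and the charge on C4, all at the transition state. The alkyne carbons remain to be read. The calculation places 0.00 e on C6 at the transition state of the substituted carbon to carbonyl carbon path and -0.11 e on C5. The crossed pairing carries 0.05 e on C6 at the transition state of the unsubstituted carbon to carbonyl carbon path and -0.16 e on C5.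

For a second pair of barriers, the barrier in electronic energy above the separated molecules at B3LYP-D3(BJ)/def2-SVP in the gas phase on the unsubstituted carbon to carbonyl carbon path, 4.6 kcal/mol, and that on the substituted carbon to carbonyl carbon path, 4.5 kcal/mol, are about the same.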